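Start at the reactant end of the path, where no bond has started to change yet. The whole step, as drawn: `O=[C:6]1[C@H:4]2[C@@H](Oc3ccccc3)C[C@H:8]([CH:3]=[CH:9]2)[O:2]1>>O=[C:6]=[O:2].c1ccc(O[C@H]2C[CH:8]=[CH:3][CH:9]=[CH:4]2)cc1`. As drawn, from left to right, this step is a retro-Diels-Alder loss of carbon dioxide from the bicyclic adduct of a 2-pyrone and an alkene.

Note to self: walk through the reactant atom by atom, the labels are easy to mix up. The two bridgehead carbons are C4 and C8, each with one hydrogen. Three bridges link them, each two atoms long. One is the cyclic ester: C6 sits on C4 and carries the carbonyl oxygen, and O2 joins C6 to C8. Another is the alkene: C9 sits on C4, C3 sits on C8, and the double bond lies between C9 and C3, with one hydrogen on each of these two carbons. The remaining bridge is saturated: a carbon bearing the phenoxy group, attached to C4, and a methylene, attached to C8.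

Now what sits at the reacting atoms. The phenoxy group stands on the carbon next to C4, bound through its oxygen, and it stays on that carbon in the product as drawn. The methylene next to C8 bears hydrogens alone. C6 bears two oxygens and C4, and no hydrogen.

Then the bond changes. Two bonds break: C4-C6 and C8-O2. One is a carbon-carbon bond from a bridgehead to the carbonyl carbon; the other is a carbon-oxygen bond from the opposite bridgehead to the ring oxygen of the ester. Both belong to the ester bridge, so that whole bridge departs as one small molecule, carbon dioxide. C6 stays bonded to the carbonyl oxygen and to O2, and O2-C6 rises to a double bond.

On the carbon side, C4-C9 rises to a double bond, C3-C8 rises to a double bond, and C9-C3 drops to a single bond. What remains is a six-membered carbon ring with two conjugated double bonds and two saturated ring members. Its atoms in sequence are C4, C9, C3, C8, the methylene and the phenoxy carbon. C4 and C8, bridgeheads in the reactant, end up as alkene carbons with one hydrogen each, and the phenyl ring stays as it was.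

At B3LYP-D3(BJ)/def2-SVP in the gas phase: electronic energies, counted from the minimum at the reactant end of the path; a bond's progress is the share made of its change in Wiberg bond order between the path's two ends. The step has a barrier of 31.9 kcal/mol and a reaction energy of -9.4 kcal/mol. The saddle point has C4-C6 at 1.80 Å (bond order 0.58) and C8-O2 at 2.17 Å (bond order 0.28). The 246 steps of its class, computed alike, have a median of 54% for how far the two breaking bonds have come at the saddle point, and eight of ten lie between 53% and 55%; here it is 53% on the mean: this step lies at the lower edge of that span, within a point of its end. Of these steps the half with a reaction energy of -9.5 kcal/mol or under has its saddle points at a median of 54%, the other half at 54%: within a point of each other: in this class the two halves do not part; this step is of the less downhill half. Three classes computed alike, in the order of their median reaction energies, each with that median and with the median of how far the bonds have come at its saddle points: a 1,3-dipolar cycloaddition of a nitrile sulfide to an alkene, 789 steps: -35.1 kcal/mol, 27%; this step's class, 246 steps: -9.5 kcal/mol, 54%; a Chugaev elimination, 110 steps: +5.0 kcal/mol, 46%. In 0 of every 100 steps of this step's class the bond that stands in C4-C6's place is further along at the saddle point than the one in C8-O2's, in 100 the other way round; in 0 the two are level or no call can be made; in this step C8-O2 is the further along. Eight of ten or more of the steps of this step's class keep within one point of its median; allow for as much on a next step of the class. At the more reliable ωB97M-V/def2-TZVP the median reaction energy for the 1,3-dipolar cycloaddition of a nitrile sulfide to an alkene would be about -45 kcal/mol in place of -35.1 kcal/mol.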